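How does this ring come apart, bond by bond, and how high is the barrier of the step?

Start with the groups on the reacting atoms, as the drawing gives them: `CC(C)Oc1ccc[c:2](-[c:3]2[n:7][o:4][c:1](=O)[o:8]2)c1>>CC(C)Oc1ccc[c:2]([N:7]=[C:3]=[O:8])c1.O=[C:1]=[O:4]`. As drawn, from left to right, this step is a loss of carbon dioxide from a dioxazolone to an isocyanate (the Lossen type).

Take the left side slowly. C2 is a carbon of a benzene ring, and that ring carries an isopropoxy group meta to C2: one ring carbon bearing hydrogen stands between C2 and the carbon that holds the isopropoxy oxygen. Beyond its two ring neighbours, C2 is bonded to C3. C3 belongs to a five-membered ring, and going round that ring you meet C3, N7, O4, C1 and O8, then C3 again. C3 is double-bonded to N7 and single-bonded to O8. N7 is single-bonded to O4. C1 stands between the two ring oxygens, O4 and O8, and bears a carbonyl oxygen outside the ring, an atom without a label that keeps its double bond to C1. No atom of the five-membered ring bears hydrogen.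

Now read across the arrow. Three bonds break: C2-C3, N7-O4 and C1-O8. One bond forms: C2-N7. C3-O8 rises to a double bond, and O4-C1 rises to a double bond. The five-membered ring is gone. In the isocyanate, N7 bears the benzene ring, and C3 is bonded to N7 and O8 alone. C1 leaves with O4 and the carbonyl oxygen as carbon dioxide. The isopropoxy group and the benzene ring keep all their own bonds.

Barriers from the reactant at its lowest located minimum, in electronic energy, in the gas phase, on geometries optimised at B3LYP-D3(BJ)/def2-SVP. From B3LYP-D3(BJ)/def2-SVP to ωB97M-V/def2-TZVP this step's barrier goes from 42.1 kcal/mol to 45.1 kcal/mol: by +3.0 kcal/mol. In its class, 132 steps computed alike, the same change comes to +3.4 kcal/mol in the median and to between +2.7 kcal/mol and +4.7 kcal/mol in eight of ten: this step lies inside that span. In eight of ten or more of these steps the class's median, added to the barrier at B3LYP-D3(BJ)/def2-SVP, gave the barrier at ωB97M-V/def2-TZVP to within 1.3 kcal/mol: on a next step of the class computed alike allow for that much. On this step itself 42.1 kcal/mol with the median added gives 45.5 kcal/mol, 0.4 kcal/mol from the 45.1 kcal/mol at ωB97M-V/def2-TZVP: within that allowance.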